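The forecaster could see the two drawn structures, the list of bonds that change, and the level and medium of the calculation. It could see no energy, no length and no geometry of the saddle point. The step in question is `C=N/[N+:4](C)=[C-:3]\[CH2:5][CH2:1]C>>C=N[N:4](C)[C:3](=[CH2:5])[CH2:1]C`. In the reactant `C=N/[N+:4](C)=[C-:3]\[CH2:5][CH2:1]C`, C3 carries a formal negative charge and N4 a formal positive charge, and the two are drawn with a double bond between them. C5 is a methylene group bonded to C3 and to C1, and C1 is the methylene carbon of an ethyl group. In the product `C=N[N:4](C)[C:3](=[CH2:5])[CH2:1]C` no formal charge remains. Between the two pictures C1-C3 forms and C1-C5 breaks. C3-C5 rises to a double bond, and N4-C3 drops to a single bond. The reacting atoms C1, C3 and C5 make up a ring of three atoms at the saddle point.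

The forecaster reasoned that a saturated carbon migrating with its bonding pair toward a carbon that already holds a pair would meet an antibonding interaction in the bridged arrangement, mistaking C3 for a plain carbanion when it is an aminocarbene carbon whose p orbital can accept the migrating pair in an allowed shift. It thought that the nitrogen on C3 would spread the charge only to a limited degree. On this mistaken picture, the barrier was expected to exceed that of an allowed rearrangement. For the geometry, the forecaster pictured C1 bridging C3 and C5 through two stretched partial bonds of similar length, and it expected the breaking bond to be the shorter of the two. The forecaster argued that this near-symmetric bridging would keep the transition state central.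

The geometry comes before the energies. The calculation gives C1-C3 at 1.92 Å and C1-C5 at 2.00 Å at the transition state. The guess that the breaking bond would be the shorter of the two did not hold. A word on definitions is needed at this point: by bond order is meant the Wiberg bond order in the IAO basis, by charge the IAO charge, at B3LYP-D3(BJ)/def2-SVP on the data set's geometries. In these terms the saddle point shows C1-C3 with a bond order of 0.48 at the transition state and C1-C5 with a bond order of 0.48. On how far each has come: C1-C3 has made 47% of its change in bond order, and C1-C5 has made 51% of its change in bond order. The two bonds that flank the bridge are described by N4-C3 with a bond order of 1.25 and C3-C5 with a bond order of 1.45. The three ring atoms carry a charge of -0.17 e on C3, a charge of -0.18 e on C1 and a charge of -0.22 e on C5.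

For the energies a convention has to be fixed: barriers are counted from the reactant as the data set optimised it on its own; unless something else is named they are given in electronic energy, in the gas phase, at B3LYP-D3/TZVP. The energies are the RGD1 data set's own, at B3LYP-D3/TZVP; the set assigned the saddle point to this reaction with a trained classifier and reports no path followed from it at a DFT level; bond orders and charges are ours, at B3LYP-D3(BJ)/def2-SVP on the data set's geometries. The calculation gives a 44.8 kcal/mol barrier in electronic energy at B3LYP-D3/TZVP in the gas phase (above the reactant as the data set optimised it on its own). For the balance of the two sides it gives a reaction energy of -38.6 kcal/mol in electronic energy at B3LYP-D3/TZVP in the gas phase (between the molecules of the two sides, each as the data set optimised it on its own). The back reaction faces a reverse barrier of 83.4 kcal/mol in electronic energy at B3LYP-D3/TZVP in the gas phase (above the product as the data set optimised it on its own).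

The verdicts can now be taken item by item. On the height of the saddle point: the blind forecast of 55.0 kcal/mol for the barrier in electronic energy at B3LYP-D3/TZVP in the gas phase (above the reactant as the data set optimised it on its own) came out 10.2 kcal/mol too high. On the forming bond: the blind forecast of 2.00 Å for C1-C3 at the transition state came out 0.08 Å too long, which counts as a hit. On the breaking bond: the forecast of 1.90 Å for C1-C5 came out 0.10 Å too short, which counts as a hit. On the position of the saddle point between the two sides: the blind forecast that the transition state would be central holds: the transition state is central.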